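`COC(=O)c1ccc([S@@:8](=O)[O:1][CH2:5][CH:6]=[CH2:3])cc1>>COC(=O)c1ccc([S:8](=O)([CH2:3][CH:6]=[CH2:5])=[O:1])cc1`

`CC(=O)c1ccc([S@@:8](=O)[O:1][CH2:5][CH:6]=[CH2:3])cc1>>CC(=O)c1ccc([S:8](=O)([CH2:3][CH:6]=[CH2:5])=[O:1])cc1`

Each of the two reactions drawn here, read from left to right, is a [2,3] rearrangement of an allyl sulfinate to an allyl sulfone.

One group separates these two substrates: the 4-(methoxycarbonyl)phenyl member has a methyl ester on its benzene ring, and the 4-acetylphenyl member has a methyl ketone in that position. Everything else in the two drawings is alike. In each starting material, sulfur S8 carries the benzene ring, a double-bonded oxygen and the single-bonded oxygen O1. O1 carries the allyl chain, which runs from the methylene carbon C5 through C6 to the terminal alkene carbon C3. The bond changes are the same for both members: C3-S8 forms and C5-O1 breaks. In the same step, C3-C6 drops to a single bond, C6-C5 rises to a double bond and O1-S8 rises to a double bond. S8, O1, C5, C6 and C3 make up the ring of five reacting atoms at the transition state. The changed group sits on the ring carbon opposite the one bonded to S8. That places it further off: it is neither on an atom that gains or loses a bond nor next to one. In each product, S8 carries two double-bonded oxygens, the benzene ring and C3. The allyl chain is now attached through C3, and C5 has become the terminal alkene carbon. The ester and the ketone come through untouched.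

The level B3LYP-D3(BJ)/def2-SVP and the gas phase apply to every barrier here; no lower barrier is named where the two lie within 1.0 kcal/mol; the geometries come from B3LYP-D3(BJ)/def2-SVP for both kinds of energy, the harmonic frequencies from the same level; for either member a barrier is the height above the reactant at its lowest located minimum; for the free energies every molecule counts as an ideal gas at 1 atm and 298.15 K.

The barriers in electronic energy are 35.0 kcal/mol for the 4-(methoxycarbonyl)phenyl member and 33.3 kcal/mol for the 4-acetylphenyl member: the two lie 1.7 kcal/mol apart, and the 4-acetylphenyl member has the lower barrier.

In free energy the calculation gives 35.1 kcal/mol for the 4-(methoxycarbonyl)phenyl member and 33.9 kcal/mol for the 4-acetylphenyl member: the 4-acetylphenyl member has the lower barrier, by 1.2 kcal/mol.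

Between electronic energy and free energy the two barriers move by +0.1 kcal/mol (the 4-(methoxycarbonyl)phenyl member) and +0.6 kcal/mol (the 4-acetylphenyl member): the gap (the 4-acetylphenyl member's barrier less the 4-(methoxycarbonyl)phenyl member's) goes from -1.7 kcal/mol to -1.2 kcal/mol and so moves by 0.5 kcal/mol.

For the 69 pairs counted in this class, which 54 reactions make up, by size, the median move is 0.6 kcal/mol for a barrier and 0.7 kcal/mol for a gap, and eight gaps of ten move by 1.3 kcal/mol or less; of the 43 pairs whose gap is called in electronic energy, the order in free energy is the same in 26, the reverse in none and too close to call in 17; this pair is one of those counted.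

Turning to a further pair of the class, the gap in electronic energy stands for the gap in free energy, give or take 1.3 kcal/mol in eight cases of ten; the barriers themselves move no further in this class: 0.6 kcal/mol in the median against 0.7 kcal/mol; these numbers leave aside how near the harmonic treatment comes to the truth.

Worked on this pair: a move of 0.5 kcal/mol, within the allowance of 1.3 kcal/mol; and the order stands: the lower barrier is the 4-acetylphenyl member's in electronic energy and in free energy.

How often such an estimate holds was counted on some computed cases of the class; for further cases it may hold less often.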